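The forecaster could see the drawn structures, the list of bonds that change, the method and the medium, and nothing that the calculation produced. The reactant `[H]/N=C(/C)C#[C:6][CH2:1][NH2:8]` carries an aminomethyl group on an alkyne carbon. C1 is bonded to C6, to the nitrogen N8 and to H1. On the other side of the triple bond sit an imine carbon and its methyl group. The products are `[H]/N=C(/C)C#[CH:6]`, a terminal alkyne, and `[NH2+:8]=[CH-:1]`, a fragment of one carbon and one nitrogen. Reading one side against the other, C1-C6 breaks, C1-H1 breaks and C6-H1 forms. H1 thus passes from C1 to its neighbour C6 while the two carbons part. C1, C6 and H1 make up a three-membered ring at the saddle point, and N8 stands outside that ring.

The forecaster reasoned that a hydrogen shift between neighbouring carbons coupled to fragmentation should cost a great deal of energy. It reasoned that the step trades a sigma bond for a divalent carbon fragment and an alkyne, and that this exchange would be strongly endothermic even with the amino group feeding the empty orbital on C1. From this the forecaster concluded that the transition state should look like the products, and it guessed a late one. The distance between C1 and C6 was expected to lie beyond a normal single bond. H1 was expected to have left C1 already and to have covered much of its way to C6, so that C1-H1 should be clearly stretched. On endothermicity, late geometry and the cramped three-centre motion the forecaster based its expectation of a high barrier.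

The geometry comes first. The carbon-carbon bond starts with C1-C6 measuring 1.47 Å at the reactant end of the path, and the optimised saddle point has C1-C6 measuring 2.48 Å at the transition state. The forecast of 2.05 Å for C1-C6 came out 0.43 Å too short. The bond from which the hydrogen departs begins with C1-H1 measuring 1.10 Å at the reactant end of the path and the saddle point shows C1-H1 measuring 1.21 Å at the transition state. On this second distance, the forecast of 1.42 Å for C1-H1 came out 0.21 Å too long. The new bond to the alkyne carbon completes the triangle, and here C6-H1 at the transition state, 1.54 Å, is longer than C1-H1, 1.21 Å.

How far has each bond come in electronic terms? For what follows, the bond orders are of Wiberg's kind, in the IAO basis and the charges are IAO charges, at B3LYP-D3(BJ)/def2-SVP. The parting carbons are left with a bond order of 0.34 for C1-C6 at the transition state, and C1-C6 has made 71% of its change in bond order. For the hydrogen, C1-H1 has made 33% of its change in bond order, and C6-H1 has made 33% of its change in bond order. The bond outside the ring reaches a bond order of 1.60 for C1-N8. The charge on the alkyne carbon goes from -0.05 e on C6 at the reactant end of the path to -0.35 e on C6 at the transition state. As for the sequence, along the path C1-C6 changes before C1-H1, while along the path C6-H1 and C1-H1 change together. Over the whole set, the three forming and breaking bonds have made 46% of their change in bond order on average at the transition state. Regarding the position of the saddle point on the path, the blind forecast that the transition state would be late does not hold: this is a central transition state.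

The energies remain. By convention, energies are given in electronic energy at M06-2X/def2-TZVP//B3LYP-D3(BJ)/def2-SVP in the gas phase, unless something else is named, and a barrier is counted from the minimum at the reactant end of the path. The products lie at a 57.0 kcal/mol reaction energy in electronic energy between the minima at the two ends of the path at M06-2X/def2-TZVP//B3LYP-D3(BJ)/def2-SVP in the gas phase. The method of the geometry optimisation itself yields a barrier of 74.6 kcal/mol in electronic energy above the minimum at the reactant end of the path at B3LYP-D3(BJ)/def2-SVP in the gas phase. A second functional on the same geometries returns a barrier of 78.4 kcal/mol in electronic energy above the minimum at the reactant end of the path at ωB97M-V/def2-TZVP//B3LYP-D3(BJ)/def2-SVP in the gas phase. The reference method of this text arrives at a barrier of 80.0 kcal/mol in electronic energy above the minimum at the reactant end of the path at M06-2X/def2-TZVP//B3LYP-D3(BJ)/def2-SVP in the gas phase. The blind forecast of 64.0 kcal/mol for the barrier in electronic energy above the minimum at the reactant end of the path at M06-2X/def2-TZVP//B3LYP-D3(BJ)/def2-SVP in the gas phase came out 16.0 kcal/mol too low.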